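Look at the board: `n1(C)c(c2c([n:6][cH:1]1)n(cn2)Cc1ccccc1)=O.C[CH2:9][Br:8]>>c1ccc(Cn2c3c(nc2)c(=O)n([cH:1][n+:6]3[CH2:9]C)C)cc1.[Br-:8]`. Read the reacting atoms as drawn. N6 is a ring nitrogen bearing nothing beyond its two ring neighbours: C1, which carries a hydrogen and is joined to the methyl-bearing ring nitrogen, and the fusion carbon that also holds the benzyl-bearing ring nitrogen. C9 is a methylene carbon with a methyl group on one side and Br8 on the other. The new bond is N6-C9, and C9-Br8 breaks. In the product, N6 carries the ethyl group and a formal positive charge, and Br8 is a bromide ion.

The step is a substitution of halide by the ring nitrogen of a pyridine-type heteroarene.

What is open? How high is the saddle point of this step? Which kind of energy do you quote, and where do you put the zero?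

Before any number, one convention: the measure is gas-phase electronic energy, from the separated molecules, where nothing else is named. Behind both geometries and energies stands the neural network potential OrbMol v2. How high, then, is the saddle point? The calculation returns a barrier of 31.4 kcal/mol, in electronic energy, above the separated molecules. The path began from a single starting conformer.

Now change the kind of energy. You need one term for that: under the treatment of low modes after Grimme, each vibration's entropy lies between that of a harmonic oscillator and that of a free rotor, the softer the vibration the closer to the rotor, while zero-point energy and enthalpy stay harmonic. What does the same saddle point carry on that footing? You now read a barrier of 45.6 kcal/mol, in free energy (low modes after Grimme, 1 atm and 298 K), above the separate molecules. The barrier measured from the separate molecules grows by 14.2 kcal/mol once free energy takes the place of electronic energy.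

Where else can a count begin? For two partners there is also the minimum that they form as a pair. Here the calculation puts the saddle point at a barrier of 36.7 kcal/mol, in electronic energy, above the complex of both partners. From the complex of both partners the electronic barrier is 5.3 kcal/mol higher than from the separated molecules. And on the free-energy footing? There you have a barrier of 38.3 kcal/mol, in free energy, above the two partners' complex. The potential imitates ωB97M-V/def2-TZVPD.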